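How far along its path does the saddle point of this step lie, and where does that stand among steps of its class: `c1cc([C@@H:6]2[CH:2]=[CH:5][CH2:8][N:1]=[N:4]2)ccn1>>c1cc(/[CH:6]=[CH:2]/[CH:5]=[CH2:8])ccn1.[N:4]#[N:1]`?

Let us start with what the drawing tells us about the reacting atoms. The reactant, `c1cc([C@@H:6]2[CH:2]=[CH:5][CH2:8][N:1]=[N:4]2)ccn1`, holds a six-membered ring that runs C6, C2, C5, C8, N1, N4 and back to C6. C6 bears a hydrogen and a pyridine ring, joined through the ring carbon across from the pyridine nitrogen. It is also the one stereocentre of the molecule. C8 is a methylene group and bears two hydrogens and no other substituent. C2 and C5 each carry one hydrogen and are joined by the carbon-carbon double bond of the ring. N1 and N4 carry no substituent and are joined by a double bond. Each nitrogen has one carbon neighbour in the ring: N4 is bonded to C6, the carbon with the pyridine ring, and N1 is bonded to C8, the methylene carbon. So the two ends of the nitrogen pair differ as drawn.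

The step drawn here, read from left to right, is a retro-Diels-Alder loss of dinitrogen from a 3,6-dihydropyridazine to a diene.

Now let us walk through the bonds one at a time. C6-N4 breaks and C8-N1 breaks, so the six-membered ring opens and the nitrogen pair is set free. N1-N4 rises to a triple bond, and the pair leaves as dinitrogen, `[N:4]#[N:1]`. The four carbons stay linked in the chain C6, C2, C5, C8. Within that chain, C2-C5 drops to a single bond, while C6-C2 rises to a double bond and C5-C8 rises to a double bond. The result is the diene `[CH2:8]=[CH:5]/[CH:2]=[CH:6]/c1ccncc1`. The pyridine ring stays on C6, which now forms one end of the diene, and C8 becomes the methylene end at the other. The stereocentre at C6 is gone, and the double bond between C6 and C2 is drawn trans. Counting up, two bonds break and four change their order. No two atoms that stand apart in the reactant become bonded. The bonds of the pyridine ring are untouched as drawn. That leaves your question: at the saddle point, how far have C6-N4 and C8-N1 come on their way to breaking?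

Counted from the minimum at the reactant end of the path, the energies are electronic, at B3LYP-D3(BJ)/def2-SVP in the gas phase; how far a bond has come is measured by the share made of its change in Wiberg bond order from end to end of the path. The step has a barrier of 5.9 kcal/mol and a reaction energy of -36.7 kcal/mol. At the saddle point C6-N4 measures 1.92 Å (bond order 0.54) and C8-N1 measures 1.68 Å (bond order 0.72). There the two breaking bonds have come 34% of their way on the mean; in its class, 274 steps computed alike, the median is 38% and eight of ten lie between 35% and 41%: this step lies at the lower edge of that span, within a point of its end. Of these steps the half with a reaction energy of -31.5 kcal/mol or under has its saddle points at a median of 38%, the other half at 39%: within a point of each other: in this class the two halves do not part; this step is of the more downhill half. Three classes, computed alike and ordered by their median reaction energies, each with that median and, behind it, the median of how far the bonds have come at its saddle points: this step's class, 274 steps: -31.5 kcal/mol, 38%; a six-electron ring closure of a dienylketene to a cyclohexa-2,4-dienone, 94 steps: -28.2 kcal/mol, 28%; a [1,7]-sigmatropic hydrogen shift, 67 steps: -3.7 kcal/mol, 49%. A next step of this step's class has 3 points to allow for around the class's median: eight of ten or more of its steps keep within that.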